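Start with what the drawing allows. The acetyl member is `C/[N+:1]([CH2-:7])=[CH:6]\[C:5](C)=O.C/[CH:8]=[CH:9]\CC#N>>C[N:1]1[CH2:7][C@@H:9](CC#N)[C@@H:8](C)[C@@H:6]1[C:5](C)=O`. The vinyl member keeps the same alkene and carries its dipole as `C=C/[CH:6]=[N+:1](\C)[CH2-:7]`. Both dipoles have a methyl group on N1 and a bare methylene end at C7, and the alkene has a methyl group on C8 and a cyanomethyl group on C9. Two bonds must form, C6-C8 and C7-C9, and the drawn product holds a ring of five atoms. The one thing changed is the group on C6, acetyl in one member and vinyl in the other. That group sits directly on an atom that gains a bond.

What should such a change do, before any number is looked at? The forecaster reasoned that the alkene was an unactivated partner and that the dipole would supply the filled frontier orbital. It reasoned that the barrier would hang on how high that orbital lay. The forecaster expected the acetyl group to draw electron density into its carbonyl and to lower that orbital. The vinyl group was expected to extend the conjugated system and to raise it. The forecaster concluded that the vinyl member would have the lower barrier and that the gap could be sized from the structures.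

The level is ωB97M-V/def2-TZVP//B3LYP-D3(BJ)/def2-SVP in the gas phase, the energies are given in electronic energy and a barrier is counted from the separated molecules, unless something else is named. The blind forecast that the vinyl member would have the lower barrier holds: the barrier in electronic energy above the separated molecules at ωB97M-V/def2-TZVP//B3LYP-D3(BJ)/def2-SVP in the gas phase for the vinyl member, -1.8 kcal/mol, is lower than that for the acetyl member, 3.6 kcal/mol. On the size of the gap, the blind forecast of 2.5 kcal/mol for the gap by which the vinyl member would lie below the other, both barriers taken in electronic energy above the separated molecules at ωB97M-V/def2-TZVP//B3LYP-D3(BJ)/def2-SVP in the gas phase, came out 2.9 kcal/mol too small. The barrier in electronic energy above the separated molecules at ωB97M-V/def2-TZVP//B3LYP-D3(BJ)/def2-SVP in the gas phase of the vinyl member lies 5.4 kcal/mol below that of the acetyl member. How does the geometry's own level place the two? The barrier in electronic energy above the separated molecules at B3LYP-D3(BJ)/def2-SVP in the gas phase for the acetyl member, -0.4 kcal/mol, is higher than that for the vinyl member, -4.6 kcal/mol.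

The next question is where each step ends. The reaction energy in electronic energy between the separate, relaxed molecules of the two sides at ωB97M-V/def2-TZVP//B3LYP-D3(BJ)/def2-SVP in the gas phase for the acetyl member, -60.9 kcal/mol, is higher than that for the vinyl member, -70.8 kcal/mol.

The transition states have to be looked at one bond at a time. Bond orders are Wiberg bond orders in the IAO basis, at B3LYP-D3(BJ)/def2-SVP. The transition state is early in both members. The varied group stands on C6. The bond to ask about next is C6-C8, and then how evenly the two forming bonds compare. The two members are about the same in the C6-C8 distance and the synchronicity, all at the transition state. C6-C8 at the transition state of the acetyl member, 2.43 Å, is longer than C7-C9, 2.29 Å, and C6-C8 at the transition state of the vinyl member, 2.45 Å, is longer than C7-C9, 2.39 Å. As to progress, at the transition state of the vinyl member, C7-C9 and C6-C8 are about equally far along.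

How far have the two forming bonds come on average? The mean share of their change in bond order that the two forming bonds have made at the transition state of the acetyl member, 31%, is larger than that at the transition state of the vinyl member, 25%.

What remains is C7-C9, the bond at the methylene end of the dipole. C7-C9 at the transition state of the acetyl member, 2.29 Å, is shorter than that bond at the transition state of the vinyl member, 2.39 Å.

Does the C7-C9 distance at the transition state go along with the barrier here?

In this pair the lower barrier in electronic energy above the separated molecules at ωB97M-V/def2-TZVP//B3LYP-D3(BJ)/def2-SVP in the gas phase goes with the longer C7-C9 distance at the transition state.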